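`FC(F)(F)c1ccc(/[CH:3]=[CH:1]/[CH2:6][SiH3:9])cc1>>FC(F)(F)c1ccc([C@@H:3]([CH:1]=[CH2:6])[SiH3:9])cc1`

`C/[CH:3]=[CH:1]/[CH2:6][SiH3:9]>>C[C@H:3]([CH:1]=[CH2:6])[SiH3:9]`

Each of the two reactions drawn here, read from left to right, is a 1,3-silyl shift of an allylsilane.

The single change between the two structures is the group on C3: the 4-(trifluoromethyl)phenyl member carries a benzene ring there, with the trifluoromethyl group on the ring carbon para to C3, and the methyl member carries a methyl group. Each reactant has a trans double bond between C3 and C1. C1 is bonded to the methylene carbon C6, and C6 bears the silyl group, whose silicon is Si9. In both reactions the new bond Si9-C3 forms and Si9-C6 breaks, which places the silyl group at the opposite end of the three-atom allyl unit. In the same step C1-C3 drops to a single bond and C6-C1 rises to a double bond. The varied group therefore stands directly on a reacting atom, the carbon that takes up the bond to silicon. In each product C3 is a stereocentre that bears one hydrogen, the silyl group, the varied group and a vinyl group made up of C1 and C6, with C6 as its terminal methylene.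

All barriers here are electronic energies from one level, B3LYP-D3(BJ)/def2-SVP; either member's barrier starts from the reactant at its lowest located minimum; at 1.0 kcal/mol or less a gap counts as too close to call; the energies in both media rest on the geometries optimised in the gas phase. In the gas phase, the 4-(trifluoromethyl)phenyl member has a barrier of 47.5 kcal/mol and the methyl member one of 51.0 kcal/mol: the two lie 3.5 kcal/mol apart, and the 4-(trifluoromethyl)phenyl member has the lower barrier. The 4-(trifluoromethyl)phenyl member comes to a barrier of 46.4 kcal/mol in a conductor-like polarizable continuum model of acetonitrile, the methyl member to one of 50.3 kcal/mol: the 4-(trifluoromethyl)phenyl member has the lower barrier, by 3.9 kcal/mol. With the change of medium the 4-(trifluoromethyl)phenyl member's barrier moves by -1.1 kcal/mol and the methyl member's by -0.7 kcal/mol; with its sign, as the methyl member's barrier less the 4-(trifluoromethyl)phenyl member's, the gap reads +3.5 kcal/mol and then +3.9 kcal/mol: a move of 0.4 kcal/mol. Among 245 counted pairs that 186 reactions of the class form, 1.1 kcal/mol is the median size of a barrier's move and 0.3 kcal/mol that of a gap's; eight of ten gaps move by 0.9 kcal/mol or less; counted over the 158 pairs whose gap is called in the gas phase: the same order in the conductor-like model of acetonitrile in 152, the other order in none, too close to call in 6; this pair is one of those counted. With a further pair of the class in view, what the gap is in the gas phase serves as the estimate in the conductor-like model of acetonitrile, and eight of ten stay within 0.9 kcal/mol of that; a single barrier is another matter: its median move, 1.1 kcal/mol, is at least twice the gap's, 0.3 kcal/mol; these numbers are on the change of medium alone, not on how true the continuum model is. The gap of this pair moves by 0.4 kcal/mol, which lies within the 0.9 kcal/mol that covers eight cases of ten; the pair's order holds: the 4-(trifluoromethyl)phenyl member has the lower barrier in the gas phase and in the conductor-like model of acetonitrile.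

How often such an estimate holds was counted on some computed cases of the class; for further cases it may hold less often.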